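Two bonds have to break, and none has to form, in `O=[c:5]1[o:8][c:6](-c2ccc(-c3cccc(C(F)(F)F)c3)o2)[n:9][s:3]1>>O=[C:5]=[O:8].FC(F)(F)c1cccc(-c2ccc([C:6]#[N+:9][S-:3])o2)c1`: C6-O8 and S3-C5. The step drawn here, read from left to right, is a loss of carbon dioxide from a 1,3,4-oxathiazol-2-one to a nitrile sulfide.

The ring on the left has five atoms, S3, C5, O8, C6 and N9. S3 is bonded to C5 and N9, O8 is bonded to C5 and C6, and C5 also carries an exocyclic oxygen. C6 bears a furan ring, and the furan in turn bears a phenyl ring with a trifluoromethyl group. On the right, C5 and O8 stand in carbon dioxide, where C5-O8 rises to a double bond. C6, N9 and S3 remain on the furan as an open chain, with C6-N9 drawn as a triple bond, a formal positive charge on N9 and a formal negative charge on S3.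

How high is the saddle point between these two sides, what is the reaction energy, and how far do these numbers differ from level to level? The saddle point and the minima on both sides were optimised at B3LYP-D3(BJ)/def2-SVP, and each other level named here is a single point on those geometries. The level is B3LYP-D3(BJ)/def2-SVP in the gas phase and the energies are given in electronic energy, unless something else is named; a barrier is counted from the reactant at its lowest located minimum. The optimisation level yields a 35.4 kcal/mol barrier in electronic energy above the reactant at its lowest located minimum at B3LYP-D3(BJ)/def2-SVP in the gas phase. For the two sides, the calculation has a reaction energy of 13.3 kcal/mol in electronic energy between the separate, relaxed molecules of the two sides at B3LYP-D3(BJ)/def2-SVP in the gas phase.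

The comparison below concerns this one saddle point and ranks none of the levels. What happens when the basis set alone is changed? On those geometries the calculation yields a 35.2 kcal/mol barrier in electronic energy above the reactant at its lowest located minimum at B3LYP-D3(BJ)/def2-TZVP//B3LYP-D3(BJ)/def2-SVP in the gas phase. Its counterpart for the two sides is a reaction energy of 11.1 kcal/mol in electronic energy between the separate, relaxed molecules of the two sides at B3LYP-D3(BJ)/def2-TZVP//B3LYP-D3(BJ)/def2-SVP in the gas phase. Set against B3LYP-D3(BJ)/def2-SVP, B3LYP-D3(BJ)/def2-TZVP//B3LYP-D3(BJ)/def2-SVP moves the barrier, counted from the reactant at its lowest located minimum, by 0.2 kcal/mol, which counts as about the same, both in electronic energy in the gas phase.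

What happens with another functional on the original basis set? Here the calculation arrives at a 41.7 kcal/mol barrier in electronic energy above the reactant at its lowest located minimum at PBE0-D3(BJ)/def2-SVP//B3LYP-D3(BJ)/def2-SVP in the gas phase. The two sides are then separated by a reaction energy of 20.4 kcal/mol in electronic energy between the separate, relaxed molecules of the two sides at PBE0-D3(BJ)/def2-SVP//B3LYP-D3(BJ)/def2-SVP in the gas phase. Set against B3LYP-D3(BJ)/def2-SVP, PBE0-D3(BJ)/def2-SVP//B3LYP-D3(BJ)/def2-SVP raises the barrier, counted from the reactant at its lowest located minimum, by 6.3 kcal/mol, both in electronic energy in the gas phase.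

The remaining level differs from the optimisation level in both functional and basis set. What does it give? On the same geometries the calculation comes to a 43.9 kcal/mol barrier in electronic energy above the reactant at its lowest located minimum at ωB97M-V/def2-TZVP//B3LYP-D3(BJ)/def2-SVP in the gas phase. For the two sides it gives a reaction energy of 22.1 kcal/mol in electronic energy between the separate, relaxed molecules of the two sides at ωB97M-V/def2-TZVP//B3LYP-D3(BJ)/def2-SVP in the gas phase. Set against B3LYP-D3(BJ)/def2-SVP, ωB97M-V/def2-TZVP//B3LYP-D3(BJ)/def2-SVP raises the barrier, counted from the reactant at its lowest located minimum, by 8.5 kcal/mol, both in electronic energy in the gas phase.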